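`C[C:3]1=[C:2](C(F)(F)F)[CH2:9][C:6](=[O:8])[CH2:4]1>>C[C:3]([C:2](C(F)(F)F)=[CH2:9])=[CH2:4].[C-:6]#[O+:8]`

`C[C:3]1=[C:2](c2ncco2)[CH2:9][C:6](=[O:8])[CH2:4]1>>C[C:3]([C:2](c1ncco1)=[CH2:9])=[CH2:4].[C-:6]#[O+:8]`

Read from left to right, both reactions drawn here are of one class: each is a cheletropic loss of carbon monoxide from a cyclic ketone to a diene.

The two reactants differ at one position: C2 bears a trifluoromethyl group in the trifluoromethyl member and an oxazole ring, bonded through its carbon between nitrogen and oxygen, in the oxazol-2-yl member. Each reactant is a five-membered cyclic ketone with one carbon-carbon double bond in the ring. The carbonyl carbon C6 holds O8 and is bonded to two methylene carbons, C4 and C9. C4 is attached to C3, which carries a methyl group, and C9 is attached to C2; a double bond joins C2 and C3. In both reactions C9-C6 and C4-C6 break, and C6 leaves the ring with O8. C9-C2 rises to a double bond, C3-C4 rises to a double bond, and C2-C3 drops to a single bond. C6-O8 rises to the triple bond drawn for carbon monoxide. The changed group stands on C2, the atom shared by C9-C2 and C2-C3; C2 is next to C9 and two bonds from C6, and neither bond that breaks touches C2. The products are carbon monoxide and a diene whose chain runs C9, C2, C3, C4, with C9 and C4 as its methylene ends.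

A gap is called only where it is larger than 1.0 kcal/mol; both levels use one set of geometries, optimised at B3LYP-D3(BJ)/def2-SVP; for either member a barrier is the height above the reactant at its lowest located minimum; every barrier below is an electronic energy in the gas phase.

For the trifluoromethyl member the barrier at B3LYP/def2-SVP is 56.6 kcal/mol, for the oxazol-2-yl member it is 58.1 kcal/mol: the two lie 1.5 kcal/mol apart, and the trifluoromethyl member has the lower barrier.

At B3LYP-D3(BJ)/def2-SVP the calculation gives 55.1 kcal/mol for the trifluoromethyl member and 56.8 kcal/mol for the oxazol-2-yl member; the gap is 1.7 kcal/mol, and the lower barrier is the trifluoromethyl member's.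

With the change of level the trifluoromethyl member's barrier moves by -1.5 kcal/mol and the oxazol-2-yl member's by -1.3 kcal/mol; with its sign, as the oxazol-2-yl member's barrier less the trifluoromethyl member's, the gap reads +1.5 kcal/mol and then +1.7 kcal/mol: a move of 0.2 kcal/mol.

Across 320 counted pairs of 264 reactions in this class, the sizes of the moves have these medians: 1.0 kcal/mol for a barrier, 0.3 kcal/mol for a gap; for eight of ten gaps the move is 0.6 kcal/mol or less; 129 of the pairs have a gap that is called at B3LYP/def2-SVP: at B3LYP-D3(BJ)/def2-SVP the order is kept in 110 of these, turned round in none and too close to call in 19; the count takes in this pair too.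

Should a further pair of this class come up, take the gap at B3LYP/def2-SVP as the estimate of the gap at B3LYP-D3(BJ)/def2-SVP, usually to within 0.6 kcal/mol; a barrier by itself moves by 1.0 kcal/mol in the median, at least twice as far as a gap (0.3 kcal/mol); the 0.6 kcal/mol comes from the spread of the gaps' moves and says nothing of the error of either level.

With 0.2 kcal/mol, the move of this pair's gap lies within the allowance of 0.6 kcal/mol; and the order stands: the lower barrier is the trifluoromethyl member's at B3LYP/def2-SVP and at B3LYP-D3(BJ)/def2-SVP.

How often such an estimate holds was counted on some computed cases of the class; for further cases it may hold less often.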